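You asked: on these five alkynes only one group changes, so which quantity changes along with the barrier when it does?

The position that varies is the group on the methylene carbon next to the triple bond, and five groups are tried there: oxazol-2-yl, 2-pyridyl, dimethylcarbamoyl, 3-furyl and 3-pyridyl. Let us draw one member and read it slowly, the oxazol-2-yl one: `[CH2:9]=[S+:3][O-:4].c1coc(C[C:6]#[CH:1])n1>>c1coc(C[C:6]2=[CH:1][CH2:9][S:3][O:4]2)n1`.

On the left stands `[CH2:9]=[S+:3][O-:4]`, with the methylene carbon C9 double-bonded to S3. S3 carries a formal positive charge, and O4, bonded to S3, carries a formal negative charge. Beside it stands the alkyne `c1coc(C[C:6]#[CH:1])n1`, with C1 at its terminal end and C6 as the inner alkyne carbon. On the right, C9 is bonded to C1 and O4 is bonded to C6. Two bonds form, then: C9-C1 and O4-C6. C9-S3 drops to a single bond, and C1-C6, drawn triple on the left, is drawn double on the right. Walk round the new connections: O4, C6, C1, C9, S3 and back to O4. That is a ring of five atoms, and the formal charges have gone from the drawing. All five members share these changes, and in each of them the reacting atoms form a ring of five atoms at the transition state.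

Where does the varied group sit relative to this ring? It hangs on the methylene carbon bonded to C6, in every member. One carbon stands between the group and C6, the atom that takes up O4.

Now sort the groups as drawn. Four of them are rings: oxazol-2-yl and 3-furyl are five-membered, 2-pyridyl and 3-pyridyl six-membered. The dimethylcarbamoyl group is open, and it is attached through its carbonyl carbon, which also bears an oxygen and a nitrogen with two methyl groups. Look next at the atom through which each group is attached. In the oxazol-2-yl, 2-pyridyl and dimethylcarbamoyl members, that carbon is bonded directly to a nitrogen. In the 3-pyridyl and 3-furyl members, one ring carbon lies between the attachment carbon and the ring's nitrogen or oxygen.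

That leaves three open questions. How high is each barrier? Does the reaction energy go along with it? And how evenly do C9-C1 and O4-C6 come along at the transition state?

Take the barrier to begin with. For all the energies here, the level is ωB97M-V/def2-TZVP//B3LYP-D3(BJ)/def2-SVP in the gas phase, the energies are given in electronic energy and a barrier is counted from the separated molecules, unless something else is named. The five members line up in rising order of the barrier in electronic energy above the separated molecules at ωB97M-V/def2-TZVP//B3LYP-D3(BJ)/def2-SVP in the gas phase: the oxazol-2-yl member, 19.8 kcal/mol, and the 3-furyl member, 19.9 kcal/mol, and the dimethylcarbamoyl member, 20.0 kcal/mol, and the 3-pyridyl member, 20.3 kcal/mol, and the 2-pyridyl member, 20.7 kcal/mol, about the same. The whole series covers a range of 0.9 kcal/mol between the lowest and the highest value of the barrier in electronic energy above the separated molecules at ωB97M-V/def2-TZVP//B3LYP-D3(BJ)/def2-SVP in the gas phase in the series.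

Now the reaction energies, taken in the groups we sorted from the drawings. For the three with a nitrogen on the attachment carbon, the calculation opens with a reaction energy of -55.0 kcal/mol in electronic energy between the separate, relaxed molecules of the two sides at ωB97M-V/def2-TZVP//B3LYP-D3(BJ)/def2-SVP in the gas phase for the oxazol-2-yl member. Next comes a reaction energy of -53.5 kcal/mol in electronic energy between the separate, relaxed molecules of the two sides at ωB97M-V/def2-TZVP//B3LYP-D3(BJ)/def2-SVP in the gas phase for the 2-pyridyl member. The third of this group has a reaction energy of -54.4 kcal/mol in electronic energy between the separate, relaxed molecules of the two sides at ωB97M-V/def2-TZVP//B3LYP-D3(BJ)/def2-SVP in the gas phase for the dimethylcarbamoyl member. Turning to the two with a ring carbon in between, we meet a reaction energy of -55.2 kcal/mol in electronic energy between the separate, relaxed molecules of the two sides at ωB97M-V/def2-TZVP//B3LYP-D3(BJ)/def2-SVP in the gas phase for the 3-furyl member. Beside it stands a reaction energy of -54.3 kcal/mol in electronic energy between the separate, relaxed molecules of the two sides at ωB97M-V/def2-TZVP//B3LYP-D3(BJ)/def2-SVP in the gas phase for the 3-pyridyl member.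

Set those beside the barriers yourself, and then move on to the bonds. A word on the measure we use for them: by bond order is meant the Wiberg bond order in the IAO basis, at B3LYP-D3(BJ)/def2-SVP. Where on the path do the transition states stand? The transition state is early in all five members. And how evenly do the two new bonds change at that point? In rising order of the synchronicity at the transition state: the 2-pyridyl member, 0.65, and the dimethylcarbamoyl member, 0.67, about the same; the 3-furyl member, 0.73, and the 3-pyridyl member, 0.73, and the oxazol-2-yl member, 0.74, about the same.

Those are single numbers for each member, and it helps to open a few of them up bond by bond. Begin with the 2-pyridyl group: C9-C1 stands at 39% of its change in bond order at the transition state of the 2-pyridyl member, and O4-C6 stands at 19% of its change in bond order. At the transition state of the 2-pyridyl member, O4-C6 is less advanced than C9-C1.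

The open group is next: C9-C1 stands at 40% of its change in bond order at the transition state of the dimethylcarbamoyl member, and O4-C6 stands at 20% of its change in bond order. The calculation adds that at the transition state of the dimethylcarbamoyl member, O4-C6 is less advanced than C9-C1.

For the oxazol-2-yl group, the two forming bonds have made 29% of their change in bond order on average at the transition state of the oxazol-2-yl member.

On to the 3-furyl ring: C9-C1 stands at 37% of its change in bond order at the transition state of the 3-furyl member, and O4-C6 stands at 21% of its change in bond order. In the optimised structure, at the transition state of the 3-furyl member, C9-C1 is further along than O4-C6.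

The last group to open up is 3-pyridyl: C9-C1 stands at 37% of its change in bond order at the transition state of the 3-pyridyl member, and O4-C6 stands at 22% of its change in bond order. C9-C1 is further along than O4-C6 at the transition state of the 3-pyridyl member.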